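The chloro member: `FC(F)(F)[C:4]#[N+:2][O-:9].C[C:1](C)=[CH:6]Cl>>C[C:1]1(C)[O:9][N:2]=[C:4](C(F)(F)F)[C@H:6]1Cl`. The formyl member: `FC(F)(F)[C:4]#[N+:2][O-:9].C[C:1](C)=[CH:6]C=O>>C[C:1]1(C)[O:9][N:2]=[C:4](C(F)(F)F)[C@@H:6]1C=O`. Each of the two reactions drawn here, read from left to right, is a 1,3-dipolar cycloaddition of a nitrile oxide to an alkene.

Both reactions start from the same nitrile oxide, in which C4 carries a trifluoromethyl group and is joined to N2, and N2 to O9; the drawing puts a formal positive charge on N2 and a formal negative charge on O9. The two alkenes share one part as well: C1 carries two methyl groups and is doubly bonded to C6, which carries one hydrogen. In each reaction two bonds form, C4-C6 and O9-C1. C6-C1 drops to a single bond, C4-N2, drawn triple in the nitrile oxide, is drawn double in the product, and no pair of atoms is parted. The one group that is changed stands on C6: the chloro member has a chlorine atom there, the formyl member a formyl group attached through its carbon. C6 is an atom that gains a bond, C4-C6, so the changed group stands directly on a reacting atom. Each product is a five-membered ring of O9, N2, C4, C6 and C1, a dihydroisoxazole, with the two methyl groups on C1, the trifluoromethyl group on C4, and the chlorine atom or the formyl group beside the hydrogen on C6.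

The numbers compared are barriers at B3LYP-D3(BJ)/def2-SVP in the gas phase; the geometries come from B3LYP-D3(BJ)/def2-SVP for both kinds of energy, the harmonic frequencies from the same level; both members' barriers are counted from the separated molecules; gaps of 1.0 kcal/mol or less are left uncalled; for the free energies every molecule counts as an ideal gas at 1 atm and 298.15 K; the free energy, unlike the electronic energy, counts that two separate molecules give up free motion to reach one saddle point. For the chloro member the barrier in electronic energy is 8.0 kcal/mol, for the formyl member it is 6.9 kcal/mol; the formyl member's is the lower by 1.1 kcal/mol. In free energy, the chloro member has a barrier of 22.1 kcal/mol and the formyl member one of 20.4 kcal/mol: the two lie 1.7 kcal/mol apart, and the formyl member has the lower barrier. Going from electronic energy to free energy, the barrier of the chloro member moves by +14.1 kcal/mol, that of the formyl member by +13.5 kcal/mol: the gap (the formyl member's barrier less the chloro member's) goes from -1.1 kcal/mol to -1.7 kcal/mol and so moves by 0.6 kcal/mol. Among 781 counted pairs that 884 reactions of the class form, a gap moves by 0.4 kcal/mol in the median where a barrier moves by 13.0 kcal/mol (sizes alone), and by 0.8 kcal/mol or less in eight pairs of ten; 445 of the pairs have a gap that is called in electronic energy: in free energy the order is kept in 367 of these, turned round in none and too close to call in 78; the count holds this pair too. Turning to a further pair of the class, carry the gap over from electronic energy to free energy unchanged and allow 0.8 kcal/mol, which covers eight cases of ten; a barrier by itself moves by 13.0 kcal/mol in the median, at least twice as far as a gap (0.4 kcal/mol); how true the harmonic treatment is lies outside these numbers. Worked on this pair: a move of 0.6 kcal/mol, within the 0.8 kcal/mol that eight of ten keep; the order of the two holds, with the formyl member the lower in electronic energy as in free energy.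

How often such an estimate holds was counted on some computed cases of the class; for further cases it may hold less often.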